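Read from left to right, `[N-:2]=[N+:6]=[O:3].CC(=O)O[C:9]1=[CH:4]CCC1>>CC(=O)O[C@:9]12CCC[C@H:4]1[O:3][N:6]=[N:2]2` needs two new bonds, O3-C4 and N2-C9, and no bond between atoms is drawn as breaking outright. The step drawn here, read from left to right, is a 1,3-dipolar cycloaddition of nitrous oxide to an alkene. The left side holds two molecules. Nitrous oxide, `[N-:2]=[N+:6]=[O:3]`, is an open chain of three atoms with N6 in the middle and N2 and O3 at the ends; the drawing places a negative formal charge on N2 and a positive one on N6, and O3 carries none. Its partner, `CC(=O)O[C:9]1=[CH:4]CCC1`, is a cyclopentene whose ring double bond is C4-C9. C9, the carbon that receives N2, carries an acetate ester group through the ester's single-bonded oxygen, whereas C4, the carbon that receives O3, carries one hydrogen. The right side holds one molecule, `CC(=O)O[C@:9]12CCC[C@H:4]1[O:3][N:6]=[N:2]2`, with two five-membered rings fused at C4-C9. The new ring contains O3, N6, N2, C9 and C4, in that sequence around it. The other ring is the carbocycle of the cyclopentene. C4-C9 drops to a single bond, and O3-N6 drops to a single bond as well. Both formal charges of the left side are gone from the drawing of the product. C4 and C9 are stereocentres on the right side, and the drawing gives each a defined configuration. The geometries, the harmonic frequencies and the energies all come from one level, B3LYP-D3(BJ)/def2-SVP in the gas phase; the class is one in which two molecules become one; each reaction energy is the difference between the separate, relaxed molecules of the two sides: what the product side has, less what the reactant side has. For this step the calculation gives a reaction energy of -11.8 kcal/mol in electronic energy and of -8.7 kcal/mol with zero-point energy: its correction is +3.1 kcal/mol. Every vibration keeps some energy even at absolute zero, its zero-point energy; one molecule made from two has more vibrations than the two had together. Over all 22,029 computed steps in which two molecules become one, whatever their class, none larger than 28 non-hydrogen atoms, the middle one of the corrections is +4.5 kcal/mol; four in five stay between +3.4 kcal/mol and +5.6 kcal/mol; so a step of no known class is estimated by its electronic reaction energy plus 4.5 kcal/mol, with 1.1 kcal/mol as the margin. That margin comes from the classes counted, most of them cycloadditions, and holds less often outside them. +3.0 kcal/mol is the median correction of 152 counted steps of this one class; four in five of them lie from +2.5 kcal/mol to +3.4 kcal/mol; this step lies inside that range. On a further step of the class the estimate of the reaction energy with zero-point energy is its electronic reaction energy plus 3.0 kcal/mol, give or take 0.5 kcal/mol, as far as that range reaches from the median; such a margin covers the correction alone and says nothing of how accurate either reaction energy is. The coarser rule, worked on this step, gives -7.3 kcal/mol where the calculation has -8.7 kcal/mol: 1.4 kcal/mol apart, outside the coarser rule's margin of 1.1 kcal/mol. By the class's rule the estimate is -11.8 kcal/mol plus 3.0 kcal/mol, or -8.8 kcal/mol: a gap of 0.1 kcal/mol to the computed -8.7 kcal/mol, inside that rule's margin of 0.5 kcal/mol; the nearer estimate is the class's.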